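Let us put on the board what the forecaster could see: the reactant `N=[C:1]=[CH:2][NH:5][NH2:6]`, the product `[H]/N=[C:1](/[CH:2]=[N:5]\[H])[NH2:6]`, and which bonds change between them. What it could not see is any length, bond order or energy.

We read the drawings ourselves. In the reactant, N6 is the terminal amino nitrogen, bonded to N5; N5 is bonded to C2; C2 is doubly bonded to C1, and C1 carries a second double bond to an unlabelled nitrogen. In the product the amino group sits on C1. So N6-N5 breaks and C1-N6 forms. As drawn, C1-C2 drops to a single bond and C2-N5 rises to a double bond. The reacting atoms C1, C2, N5 and N6 form a ring of four atoms at the transition state.

Now the forecast. The forecaster pictured the lone pair on N6 attacking C1, which it thought to be electrophilic. It reasoned that a ring this small would give poor orbital overlap, and that the amino group would have to swing toward C1 while tethered to N5. The forecaster argued that this should push the barrier up. Against that, the forecaster judged the nitrogen-nitrogen bond to be weak and, mistakenly, polar (the bond is essentially nonpolar), and it thought that the imine nitrogen on C1 could take up charge as N6 approaches. It expected the product to lie below the reactant, and it reasoned that this too should hold the barrier down. For the geometry, the forecaster expected the new bond to be substantially made but long, and it expected the breaking bond to be stretched beyond its normal length. The forecaster concluded that the transition state would be central, because it thought both bonds would be partly changed to a like degree.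

The RGD1 data set reports no path followed from this saddle point at a DFT level; it assigned the saddle point to this reaction with a trained classifier. The saddle point and the energies are the set's: electronic energies at B3LYP-D3/TZVP in the gas phase, each side as the set optimised it. Ours, at B3LYP-D3(BJ)/def2-SVP on the set's geometries, are the bond orders (Wiberg, IAO basis) and the IAO charges. The direction told here is the opposite of the one that the set lists, and the barrier at the set's level is counted from the set's own energies of the saddle point and of the side told here as the reactant.

We take the breaking bond at the saddle point and find an N6-N5 distance of 1.74 Å at the transition state. The forecast of 1.80 Å for N6-N5 is 0.06 Å longer than the calculated value and counts as a hit. Beside it, the optimised structure has a C1-N6 distance of 1.62 Å. For this forming bond, the forecast of 1.90 Å for C1-N6 is 0.28 Å longer than the calculated value.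

Next we ask how far each bond has come in bond order. The analysis shows a bond order of 0.74 for N6-N5 and a bond order of 0.76 for C1-N6. As shares of the change: N6-N5 has made 27% of its change in bond order, and C1-N6 has made 65% of its change in bond order. At the transition state, C1-N6 is further along than N6-N5. The forecaster expected a like degree of change in both, but their shares lie further apart than that. The two bonds that only change order show a bond order of 1.37 for C1-C2 at the transition state and a bond order of 1.17 for C2-N5. The two forming and breaking bonds have made 46% of their change in bond order on average. On the position of the saddle point, the blind forecast that the transition state would be central holds: the saddle point is central.

That leaves the energies. Between the two sides the calculation finds a reaction energy that comes to -48.4 kcal/mol. For the way back there is a reverse barrier above the product that comes to 97.5 kcal/mol. In the forward direction the saddle point stands at a barrier of 49.1 kcal/mol above the reactant. The blind forecast of 38.0 kcal/mol for the barrier lies 11.1 kcal/mol under the calculated value.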